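The bonds to be made in `C1COC([C:9]#[N+:3][S-:2])O1.C[C:1](CC(F)(F)F)=[O:7]>>C[C@:1]1(CC(F)(F)F)[C:9](C2OCCO2)=[N:3][S:2][O:7]1` are C9-C1 and S2-O7. No bond is drawn as broken outright. C1-O7 drops to a single bond, and C9-N3 is drawn triple on the left and double on the right. As drawn, from left to right, this step is a 1,3-dipolar cycloaddition of a nitrile sulfide to a carbonyl group. This way round is one of two ways in which these two partners could add; calculation alone does not settle which way such partners take in an experiment.

To keep track of who brings what: partner A is `[S-:2][N+:3]#[C:9]C1OCCO1`, which bears S2, N3 and C9, and partner B is `C[C:1](=[O:7])CC(F)(F)F`, which bears C1 and O7. In partner A the chain runs S2, N3, C9, with a formal plus on N3 and a formal minus on S2. C9 carries the dioxolane ring, joined through the carbon between the two ring oxygens. C1 is the ketone carbon, and it carries a methyl group and a methylene that leads to the trifluoromethyl group. The two ends of that chain, S2 and C9, have to reach O7 and C1 of the carbonyl. The new ring of the product has five members. In that ring S2 stands between N3 and O7, and C1 ends with four non-hydrogen neighbours.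

How close have the reacting atoms come at the transition state? The optimised structure has 1.99 Å for C9-C1 and 2.40 Å for S2-O7 at the transition state. The finished ring, for comparison, has C9-C1 at 1.54 Å at the product end of the path and S2-O7 at 1.72 Å.

Charges are IAO charges and bond orders are Wiberg bond orders in the IAO basis, at B3LYP-D3(BJ)/def2-SVP. How far has each new bond come at this point? C9-C1 has made 47% of its change in bond order at the transition state, and S2-O7 has made 35% of its change in bond order. What of the old multiple bonds of the two partners? Here the structure carries a C1-O7 bond order of 1.48 and a C9-N3 bond order of 2.02. As for where this structure lies between reactant and product, the transition state is central. Along the path the bonds change in one stage.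

Which partner gives up electrons on the way there? Partner A has given up 0.24 e of charge at the transition state, and partner B has taken up 0.24 e of charge at the transition state. S2 starts with a charge of -0.06 e on S2 at the reactant end of the path and then has a charge of 0.29 e on S2 at the transition state. O7 starts with a charge of -0.38 e on O7 at the reactant end of the path and then has a charge of -0.47 e on O7 at the transition state. Which pair of frontier orbitals lies closer? The gap from the HOMO of partner B to the LUMO of partner A at B3LYP-D3(BJ)/def2-SVP, 6.7 eV, is larger than the gap from the HOMO of partner A to the LUMO of partner B at B3LYP-D3(BJ)/def2-SVP, 5.0 eV.

Now the price of the step. What follows is electronic energy at PBE0-D3(BJ)/def2-TZVP on geometries from B3LYP-D3(BJ)/def2-SVP in the gas phase, with each barrier counted from the complex of the two partners, wherever nothing else is named. Reaching this transition state takes a 19.3 kcal/mol barrier at PBE0-D3(BJ)/def2-TZVP//B3LYP-D3(BJ)/def2-SVP in the gas phase, in electronic energy, above the complex of the two partners.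

What does it cost to bend each partner into shape? The electronic distortion energy of partner B at B3LYP-D3(BJ)/def2-SVP in the gas phase, 17.7 kcal/mol, is smaller than that of partner A, 22.6 kcal/mol. Once bent, the partners meet with an electronic interaction energy of -29.1 kcal/mol between the two distorted partners at the transition state at B3LYP-D3(BJ)/def2-SVP in the gas phase.

Where does the step end? It finishes with a -19.9 kcal/mol reaction energy at PBE0-D3(BJ)/def2-TZVP//B3LYP-D3(BJ)/def2-SVP in the gas phase, in electronic energy, between the minima at the two ends of the path.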